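One look at `CC(C)[N:8]=[N+:2]=[N-:3].Fc1cc(F)cc(C[C:6]#[CH:7])c1>>CC(C)[n:8]1[n:2][n:3][c:6](Cc2cc(F)cc(F)c2)[cH:7]1` and the first thought goes to what each molecule carries next to its reacting atoms. As drawn, from left to right, this step is a 1,3-dipolar cycloaddition of an azide to an alkyne. Partner A is `CC(C)[N:8]=[N+:2]=[N-:3]`, which bears N2, N3 and N8, and partner B is `[CH:7]#[C:6]Cc1cc(F)cc(F)c1`, which bears C6 and C7. The azide chain runs from N8 through N2 to N3, and N8 bears an isopropyl group. C7 is the alkyne end that bears a hydrogen. C6 is joined to a methylene carbon, and that carbon links it to a benzene ring with two fluorine atoms. On the right of the arrow stands a five-membered ring made of N8, N2, N3, C6 and C7, and the two new bonds that close it are N8-C7 and N3-C6.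

The forecaster reasoned that neither partner carried a group able to narrow the frontier-orbital gap. It judged the isopropyl group a mild donor. The forecaster thought that the methylene carbon would insulate C6 from the pull of the two fluorine atoms. It concluded that an alkyl azide and an unactivated terminal alkyne would react slowly, and that the barrier would be set accordingly. The forecaster expected the two forming bonds to differ in length at the transition state. It mistook N3 for the more nucleophilic end of the dipole, which in an azide is the substituted nitrogen, here N8, and reasoned that N3 would approach C6. It argued that the benzyl substituent would make C6 slightly more electrophilic. The forecaster expected N3-C6 to be the shorter bond for those reasons. It expected N8-C7 to be the longer one because the isopropyl group would hinder N8 and C7 would be the less polarized carbon. The forecaster judged that the transition state would be central because the step would be exothermic and would still carry a barrier.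

Now the calculation, starting with its terms: what follows is electronic energy with zero-point energy at ωB97M-V/def2-TZVP on geometries from B3LYP-D3(BJ)/def2-SVP in the gas phase, with each barrier counted from the separated molecules, wherever nothing else is named. Following the molecules from left to right, the path has a single stage. What separates the two ends of the arrow? The step comes with a reaction energy that comes to -70.6 kcal/mol in electronic energy with zero-point energy between the separate, relaxed molecules of the two sides at ωB97M-V/def2-TZVP//B3LYP-D3(BJ)/def2-SVP in the gas phase. And how high is the climb on the way there? Level after level on the same structures (the saddle point and the minima on both sides, from B3LYP-D3(BJ)/def2-SVP), the barrier in electronic energy with zero-point energy above the separated molecules in the gas phase reads 14.9 kcal/mol at B3LYP-D3(BJ)/def2-SVP, 21.0 kcal/mol at M06-2X/6-311+G(d,p), 15.0 kcal/mol at PBE0-D3(BJ)/def2-SVP, 20.5 kcal/mol at ωB97X-D/6-311+G(d,p) and 21.0 kcal/mol at ωB97M-V/def2-TZVP. The blind forecast of 25.5 kcal/mol for the barrier in electronic energy with zero-point energy above the separated molecules at ωB97M-V/def2-TZVP//B3LYP-D3(BJ)/def2-SVP in the gas phase turned out 4.5 kcal/mol too high.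

The next question is what the climb is spent on. The electronic distortion energy of partner A at B3LYP-D3(BJ)/def2-SVP in the gas phase, 18.3 kcal/mol, is larger than that of partner B, 9.1 kcal/mol. The saddle point also holds an electronic interaction energy of -13.5 kcal/mol between the two distorted partners at the transition state at B3LYP-D3(BJ)/def2-SVP in the gas phase.

Now for the geometry of that saddle point, one new bond at a time. The optimised structure has N8-C7 measuring 2.17 Å at the transition state. The forecast of 2.28 Å for N8-C7 turned out 0.11 Å too long, which counts as a hit. On the other side of the ring, the structure shows N3-C6 measuring 2.21 Å. The forecast of 2.18 Å for N3-C6 turned out 0.03 Å too short, which counts as a hit. In the finished ring the path ends with N8-C7 measuring 1.36 Å at the product end of the path and N3-C6 measuring 1.36 Å.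

Lengths alone leave open how far the bonding has come, and bond orders speak to that; the charges are IAO charges and the bond orders are of Wiberg's kind, in the IAO basis, at B3LYP-D3(BJ)/def2-SVP. The bond order of N8-C7 at the transition state, 0.29, and that of N3-C6, 0.28, are about the same. Two of the bonds that stay inside the ring stand at a bond order of 2.11 for N2-N3 at the transition state and a bond order of 2.55 for C7-C6. Over the whole path, N8-C7 has made 22% of its change in bond order, and N3-C6 has made 21% of its change in bond order. At the transition state, N8-C7 and N3-C6 are about equally far along, with a synchronicity of 0.97 at the transition state. On average the two forming bonds stand at 22% of their change in bond order at the transition state. The blind forecast that the transition state would be central does not hold: this is an early transition state.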